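Start with the groups on the reacting atoms in `CCC[C@@:9]1(C)[CH2:4][C:6](=O)[O:3]1>>CCC[C:9](C)=[CH2:4].O=[C:6]=[O:3]`: C9 carries a methyl group and a propyl chain, C4 is a plain methylene, and C6 is the carbonyl carbon of the ester, bonded to the ring oxygen O3. As drawn, from left to right, this step is a loss of carbon dioxide from a beta-lactone ([2+2] cycloreversion to an alkene). On the left stands one molecule, `CCC[C@@:9]1(C)[CH2:4][C:6](=O)[O:3]1`, a lactone with a four-membered ring, and C9 is drawn as a stereocentre. On the right stand two molecules: the alkene `[CH2:4]=[C:9](C)CCC` and carbon dioxide, `O=[C:6]=[O:3]`. The bonds C4-C6 and C9-O3 break. No new pair of atoms is joined. C4-C9 rises to a double bond, with C4 as the methylene end of the alkene. O3-C6 rises to a double bond, and C6 now carries two doubly bonded oxygens. On the product side, C9 is an alkene carbon and no stereocentre. A reaction energy is the difference between the separate, relaxed molecules of the two sides; the energies are electronic, in the gas phase; the geometries come from B3LYP-D3(BJ)/def2-SVP and stay the same at both levels. The reaction energy of this step is -6.1 kcal/mol at B3LYP-D3(BJ)/def2-SVP, -11.6 kcal/mol at B3LYP-D3(BJ)/def2-TZVP; the shift is -5.5 kcal/mol. For this class (172 counted steps), the median shift is -6.0 kcal/mol, with eight of ten between -6.7 kcal/mol and -5.1 kcal/mol; among those counted, this step lies inside that span. As to a further step of the class, its reaction energy at B3LYP-D3(BJ)/def2-SVP less 6.0 kcal/mol stands for the one at B3LYP-D3(BJ)/def2-TZVP, allowing 0.9 kcal/mol (how far the span above reaches from its median); the margin tells how well the one level can stand in for the other in this class, not how accurate either is. Applied to this step, the rule turns -6.1 kcal/mol into -12.1 kcal/mol (less 6.0 kcal/mol); the calculation at B3LYP-D3(BJ)/def2-TZVP has -11.6 kcal/mol, 0.5 kcal/mol away, inside the margin.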